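`CC(C)/[CH:7]=[S+:3]/[O-:2].COC(OC)[C:4]#[CH:1]`

The ring to watch is made of the five atoms C7, S3, O2, C1 and C4 at the saddle point of this step: `CC(C)/[CH:7]=[S+:3]/[O-:2].COC(OC)[C:4]#[CH:1]>>COC(OC)[C:4]1=[CH:1][O:2][S:3][C@H:7]1C(C)C`. As drawn, from left to right, this step is a 1,3-dipolar cycloaddition of a sulfine (a thiocarbonyl oxide) to an alkyne.

Let me read the two partners as drawn. In the left-hand molecule, C7 carries an isopropyl group and one hydrogen and is double-bonded to S3, which has the positive charge, while O2 on the sulfur has the negative one. In the right-hand molecule, C1 is the end of the triple bond with the hydrogen on it, and C4 carries the carbon with two methoxy groups. On the product side two bonds have formed, C7-C4 and O2-C1. C7-S3 drops to a single bond, and C4-C1 is a double bond where a triple bond stood. The oxygen has gone to the alkyne end with the hydrogen, and C7 to the end with the substituent.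

That much I can read without a computer. The height of the climb I cannot read. A paper hands me a barrier with a level attached. How high is the barrier for this step? How far does that number differ from one level of theory to the next? And how much energy lies between the two sides at each level?

The saddle point and the minima on both sides were optimised at B3LYP-D3(BJ)/def2-SVP, and every other level is a single point on those geometries. Energies are given in electronic energy at B3LYP-D3(BJ)/def2-SVP in the gas phase, unless something else is named, and a barrier is counted from the separated molecules.

Four other levels stand beside that one, and I take what each does to the barrier before I look at the heights. Start with the level whose name begins like the geometry's own: in electronic energy in the gas phase, the change from B3LYP-D3(BJ)/def2-SVP to B3LYP/6-31G(d)//B3LYP-D3(BJ)/def2-SVP raises the barrier, counted from the separated molecules, by 10.5 kcal/mol. Next come two levels that share one basis set. For the first of the pair, in electronic energy in the gas phase, the change from B3LYP-D3(BJ)/def2-SVP to M06-2X/def2-TZVP//B3LYP-D3(BJ)/def2-SVP raises the barrier, counted from the separated molecules, by 11.7 kcal/mol. For the second of the pair, in electronic energy in the gas phase, the change from B3LYP-D3(BJ)/def2-SVP to ωB97M-V/def2-TZVP//B3LYP-D3(BJ)/def2-SVP raises the barrier, counted from the separated molecules, by 11.4 kcal/mol. The remaining level brings a basis set of its own, and in electronic energy in the gas phase, the change from B3LYP-D3(BJ)/def2-SVP to ωB97X-D/6-311+G(d,p)//B3LYP-D3(BJ)/def2-SVP raises the barrier, counted from the separated molecules, by 8.5 kcal/mol.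

Now the heights themselves, in the same order, with the geometry's own level at the head. On the geometries optimised at B3LYP-D3(BJ)/def2-SVP, the saddle point's and those of the minima on both sides, the barrier in electronic energy above the separated molecules in the gas phase comes to 8.2 kcal/mol at B3LYP-D3(BJ)/def2-SVP, 18.7 kcal/mol at B3LYP/6-31G(d), 19.9 kcal/mol at M06-2X/def2-TZVP, 19.6 kcal/mol at ωB97M-V/def2-TZVP and 16.7 kcal/mol at ωB97X-D/6-311+G(d,p).

Now the other side of the step. The product `COC(OC)[C:4]1=[CH:1][O:2][S:3][C@H:7]1C(C)C` carries both new bonds, C7-C4 and O2-C1. How much energy lies between it and the two starting molecules, level by level? The calculation arrives at a reaction energy of -70.9 kcal/mol in electronic energy between the separate, relaxed molecules of the two sides at B3LYP-D3(BJ)/def2-SVP in the gas phase. Beside it stands a reaction energy of -58.7 kcal/mol in electronic energy between the separate, relaxed molecules of the two sides at B3LYP/6-31G(d)//B3LYP-D3(BJ)/def2-SVP in the gas phase. The pair with the shared basis set brings a reaction energy of -55.9 kcal/mol in electronic energy between the separate, relaxed molecules of the two sides at M06-2X/def2-TZVP//B3LYP-D3(BJ)/def2-SVP in the gas phase and a reaction energy of -56.5 kcal/mol in electronic energy between the separate, relaxed molecules of the two sides at ωB97M-V/def2-TZVP//B3LYP-D3(BJ)/def2-SVP in the gas phase. The remaining level gives a reaction energy of -64.4 kcal/mol in electronic energy between the separate, relaxed molecules of the two sides at ωB97X-D/6-311+G(d,p)//B3LYP-D3(BJ)/def2-SVP in the gas phase.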